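`CO[C:1]1=[CH:9][CH:8]=[CH:5][C@@H:4]1[SiH3:7]>>CO[C:1]1([SiH3:7])[CH:9]=[CH:8][CH:5]=[CH:4]1`

`C1COC([C:1]2=[CH:9][CH:8]=[CH:5][C@H:4]2[SiH3:7])O1>>C1COC([C:1]2([SiH3:7])[CH:4]=[CH:5][CH:8]=[CH:9]2)O1`

Each of the two reactions drawn here, read from left to right, is a [1,5]-sigmatropic shift of a silyl group around a cyclopentadiene ring.

The single change between the two structures is the group on C1: a methoxy group in the methoxy member, a 1,3-dioxolan-2-yl group in the 1,3-dioxolan-2-yl member. In the methoxy member an oxygen atom is bonded directly to C1; in the 1,3-dioxolan-2-yl member the atom bonded to C1 is the dioxolane ring carbon that carries both ring oxygens. Each reactant is a cyclopentadiene, a ring of five carbons with a silyl group on its one saturated ring carbon. In both members the ring runs C1, C9, C8, C5, C4 and back to C1, with double bonds at C1-C9 and C8-C5. C4 is the saturated carbon, holding a hydrogen and the silyl group, whose silicon is Si7. In both members one bond forms, Si7-C1, and one breaks, Si7-C4. In the ring, C1-C9 and C8-C5 drop to single bonds, while C4-C5 and C9-C8 rise to double bonds. The changed group therefore stands on C1, the atom that gains the bond to silicon and the ring neighbour of C4, the atom that loses it. Each product is a cyclopentadiene whose saturated ring carbon is C1, bearing the silyl group and the changed group.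

Both media use one set of geometries, optimised in the gas phase; every barrier below is an electronic energy at B3LYP-D3(BJ)/def2-SVP; the two barriers have the same kind of zero: the reactant at its lowest located minimum; no lower barrier is named where the two lie within 1.0 kcal/mol.

The methoxy member's barrier stands at 20.9 kcal/mol and the 1,3-dioxolan-2-yl member's at 14.5 kcal/mol in the gas phase: the 1,3-dioxolan-2-yl member has the lower barrier, by 6.4 kcal/mol.

The methoxy member comes to a barrier of 20.9 kcal/mol in a conductor-like polarizable continuum model of acetonitrile, the 1,3-dioxolan-2-yl member to one of 14.8 kcal/mol: the 1,3-dioxolan-2-yl member has the lower barrier, by 6.1 kcal/mol.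

From the gas phase to the conductor-like model of acetonitrile the methoxy member's barrier moves by 0.0 kcal/mol and the 1,3-dioxolan-2-yl member's by +0.3 kcal/mol; the gap, the 1,3-dioxolan-2-yl member's barrier less the methoxy member's, goes from -6.4 kcal/mol to -6.1 kcal/mol: a move of 0.3 kcal/mol.

Among 132 counted pairs that 107 reactions of the class form, the sizes of the moves have these medians: 0.1 kcal/mol for a barrier, 0.2 kcal/mol for a gap; for eight of ten gaps the move is 0.5 kcal/mol or less; where the gap is called in the gas phase, in 98 pairs, the order holds in the conductor-like model of acetonitrile in 95, turns in none and is too close to call in 3; the count takes in this pair too.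

When a further pair of the class is taken up, carry the gap over from the gas phase to the conductor-like model of acetonitrile unchanged and allow 0.5 kcal/mol, which covers eight cases of ten; a barrier's own median move, 0.1 kcal/mol, does not exceed a gap's 0.2 kcal/mol; what is counted is what the change of medium does to a pair's gap, not the error of the continuum model.

With 0.3 kcal/mol, the move of this pair's gap lies within the allowance of 0.5 kcal/mol; and the order stands: the lower barrier is the 1,3-dioxolan-2-yl member's in the gas phase and in the conductor-like model of acetonitrile.

How often such an estimate holds was counted on some computed cases of the class; for further cases it may hold less often.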